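Let us put the step on the board and read it slowly: `C[C:1]1=[N+:8]([O-:3])CCC1.c1coc([C:6]#[CH:7])c1>>C[C@@:1]12CCC[N:8]1[O:3][C:6](c1ccco1)=[CH:7]2`.

The forecaster thought at once of the quaternary centre that would form at C1.

The rest we can read straight off the drawing. C1 carries a methyl group and sits in a five-membered ring with N8, and three methylene groups close that ring. O3 hangs on N8, with the formal negative charge on the oxygen and the formal positive charge on the nitrogen. In the other molecule C6 carries the furan ring, and C7 is the terminal carbon with its hydrogen.

As drawn, from left to right, this step is a 1,3-dipolar cycloaddition of a nitrone to an alkyne.

Partner A is `C[C:1]1=[N+:8]([O-:3])CCC1`, which bears C1, O3 and N8, and partner B is `[CH:7]#[C:6]c1ccco1`, which bears C6 and C7.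

Two bonds form, C1-C7 and O3-C6, and they close a new five-membered ring of C1, C7, C6, O3 and N8, which shares the C1-N8 edge with the old ring. C1-N8 drops to a single bond, the drawn triple bond C7-C6 gives way to a double bond, and the formal charges on N8 and O3 are gone in the product.

Now the forecaster's reasoning on the two new bonds. It mistook C1 for the more nucleophilic end of the dipole, which in a nitrone is the oxygen, and so reasoned that C1 would attack the terminal carbon C7. C1-C7 should therefore be the shorter bond at the transition state. O3-C6 should trail it, since C6 would have the conjugated furyl group to contend with. The forecaster judged each forming bond at a length of its own, with O3-C6 the longer of the two.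

On the height of the climb, the forecaster argued that alkynes would react somewhat more slowly than alkenes with this dipole. It expected the new quaternary centre at C1 to add to the cost. The methyl group and the furyl group should each add a further share. The forecaster concluded that one figure would do for the barrier. It pictured both partners as moderately distorted, and it judged that the transition state would be central.

We turn to the optimised structure and take the two new bonds one at a time. The saddle point has C1-C7 at 2.10 Å at the transition state.

The forecast of 2.20 Å for C1-C7 turned out 0.10 Å too long, which counts as a hit.

At the oxygen end of the ring closure the same structure shows O3-C6 at 2.25 Å.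

The forecast of 2.40 Å for O3-C6 turned out 0.15 Å too long, which counts as a hit.

In the closed ring the calculation has C1-C7 at 1.51 Å at the product end of the path and O3-C6 at 1.36 Å.

Energies come next, and they need a convention. The level is ωB97M-V/def2-TZVP//B3LYP-D3(BJ)/def2-SVP in the gas phase, the energies are given in electronic energy and a barrier is counted from the separated molecules, unless something else is named.

We split the climb into what each partner pays to deform and what the pair gets back from interacting. The electronic distortion energy of partner B at B3LYP-D3(BJ)/def2-SVP in the gas phase, 10.7 kcal/mol, is smaller than that of partner A, 14.7 kcal/mol. The 14.7 kcal/mol of electronic energy to distort partner A, the 10.7 kcal/mol of electronic energy to distort partner B and the electronic interaction energy of -16.5 kcal/mol between them add up to the barrier of 8.9 kcal/mol in electronic energy above the separated molecules at B3LYP-D3(BJ)/def2-SVP in the gas phase.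

The height of the saddle point comes out as a barrier of 14.1 kcal/mol above the separated molecules, in electronic energy at ωB97M-V/def2-TZVP//B3LYP-D3(BJ)/def2-SVP in the gas phase.

The blind forecast of 15.5 kcal/mol for the barrier in electronic energy above the separated molecules at ωB97M-V/def2-TZVP//B3LYP-D3(BJ)/def2-SVP in the gas phase turned out 1.4 kcal/mol too high, which counts as a hit.

Beyond the saddle point lies the closed ring, with a reaction energy of -49.4 kcal/mol between the separate, relaxed molecules of the two sides, in electronic energy at ωB97M-V/def2-TZVP//B3LYP-D3(BJ)/def2-SVP in the gas phase.

For the electrons we need one more convention: bond orders are Wiberg bond orders in the IAO basis and charges are IAO charges, at B3LYP-D3(BJ)/def2-SVP. At the saddle point the two forming bonds show a C1-C7 bond order of 0.38 at the transition state and an O3-C6 bond order of 0.25. Around the ring the same structure has a C1-N8 bond order of 1.30, a C7-C6 bond order of 2.40 and an N8-O3 bond order of 1.26. Along the path O3-C6 lags behind C1-C7. Bond by bond, C1-C7 has covered 38% of the way to its product bond order at the transition state, while O3-C6 has covered 24% of the way to its product bond order. The two forming bonds have made 31% of their change in bond order on average, and the structure has a synchronicity of 0.77 at the transition state.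

That leaves the position of the saddle point on the path. The blind forecast that the transition state would be central does not hold: the saddle point is early.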